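A: On the left of `C/[N:3]=[CH:4]/[O:8][c:6]1ccc(-c2ccc(Br)cc2)cn1>>C[N:3]([CH:4]=[O:8])[c:6]1ccc(-c2ccc(Br)cc2)cn1`, C6 is a pyridine ring carbon bonded to the ring nitrogen and to O8. O8 is bonded to C4, which carries one hydrogen and a double bond to N3, and N3 bears a methyl group. The bromophenyl group stands on the ring carbon para to C6.

B: And on the right?

A: The ring is bonded to N3, and C4 is a formyl carbon with O8 as its carbonyl oxygen. C6-N3 forms and C6-O8 breaks. O8-C4 rises to a double bond and C4-N3 drops to a single bond. As drawn, from left to right, this step is a Chapman rearrangement.

B: What would one expect from the structures alone?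

A: The forecaster pictured N3 attacking C6 while O8 departed. It reasoned that the ring nitrogen next to C6 would take up the negative charge building on the ring. It thought the bromophenyl group would withdraw a little further. It argued that the cyclic passage and a moderately nucleophilic imine nitrogen would still weigh against the shift.

B: And the overall change?

A: The forecaster expected a carbonyl amide to be worth much more than the imidate it replaced, and it reasoned that a weak aryl-oxygen bond would give way to a stronger aryl-nitrogen bond.

B: Then to the calculation. How is the energy counted?

A: The setting, unless another is named: electronic energy, ωB97M-V/def2-TZVP//B3LYP-D3(BJ)/def2-SVP, the gas phase, with a barrier measured from the reactant at its lowest located minimum.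

B: How high is the climb?

A: The shift of the ring needs a 39.2 kcal/mol barrier at ωB97M-V/def2-TZVP//B3LYP-D3(BJ)/def2-SVP in the gas phase, in electronic energy, above the reactant at its lowest located minimum. The blind forecast of 31.0 kcal/mol for the barrier in electronic energy above the reactant at its lowest located minimum at ωB97M-V/def2-TZVP//B3LYP-D3(BJ)/def2-SVP in the gas phase came out 8.2 kcal/mol too low.

B: Now the zero-point energy.

A: Next comes a 37.7 kcal/mol barrier at ωB97M-V/def2-TZVP//B3LYP-D3(BJ)/def2-SVP in the gas phase, in electronic energy with zero-point energy, above the reactant at its lowest located minimum.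

B: Enthalpy?

A: The enthalpy of activation is the enthalpy difference between the saddle point and the reactant, the electronic energy plus zero-point and thermal terms. Here the step has a 37.6 kcal/mol barrier at ωB97M-V/def2-TZVP//B3LYP-D3(BJ)/def2-SVP in the gas phase, in enthalpy, above the reactant at its lowest located minimum.

B: Free energy?

A: The harmonic treatment gives a 38.1 kcal/mol barrier at ωB97M-V/def2-TZVP//B3LYP-D3(BJ)/def2-SVP in the gas phase, in free energy (harmonic, 1 atm), above the reactant at its lowest located minimum. The low modes, treated apart, give a 37.9 kcal/mol barrier at ωB97M-V/def2-TZVP//B3LYP-D3(BJ)/def2-SVP in the gas phase, in free energy (low modes after Grimme, 1 atm), above the reactant at its lowest located minimum.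

B: And the standard state?

A: One change of state gives a 38.1 kcal/mol barrier at ωB97M-V/def2-TZVP//B3LYP-D3(BJ)/def2-SVP in the gas phase, in free energy (harmonic, 1 M), above the reactant at its lowest located minimum. With the low modes treated apart, the step has a 37.9 kcal/mol barrier at ωB97M-V/def2-TZVP//B3LYP-D3(BJ)/def2-SVP in the gas phase, in free energy (low modes after Grimme, 1 M), above the reactant at its lowest located minimum.

B: What do other levels give on the same geometries?

A: On the geometries optimised at B3LYP-D3(BJ)/def2-SVP, the saddle point's and those of the minima on both sides, the barrier in electronic energy above the reactant at its lowest located minimum in the gas phase comes to 39.6 kcal/mol at B3LYP-D3(BJ)/def2-SVP, 42.2 kcal/mol at M06-2X/def2-TZVP, 38.1 kcal/mol at PBE0-D3(BJ)/def2-SVP and 39.2 kcal/mol at ωB97M-V/def2-TZVP.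

B: And against the level of the geometries?

A: In electronic energy in the gas phase, the change from B3LYP-D3(BJ)/def2-SVP to M06-2X/def2-TZVP//B3LYP-D3(BJ)/def2-SVP raises the barrier, counted from the reactant at its lowest located minimum, by 2.6 kcal/mol. Next, in electronic energy in the gas phase, the change from B3LYP-D3(BJ)/def2-SVP to PBE0-D3(BJ)/def2-SVP//B3LYP-D3(BJ)/def2-SVP lowers the barrier, counted from the reactant at its lowest located minimum, by 1.5 kcal/mol.

B: Where does the step lead?

A: The path ends on a -21.1 kcal/mol reaction energy at ωB97M-V/def2-TZVP//B3LYP-D3(BJ)/def2-SVP in the gas phase, in electronic energy, between the minima at the two ends of the path. The same path carries a -25.2 kcal/mol reaction energy at B3LYP-D3(BJ)/def2-SVP in the gas phase, in electronic energy, between the minima at the two ends of the path. The step also shows a -22.0 kcal/mol reaction energy at ωB97M-V/def2-TZVP//B3LYP-D3(BJ)/def2-SVP in the gas phase, in electronic energy, between the reactant and the product, each at its lowest located minimum. The blind forecast of -17.0 kcal/mol for the reaction energy in electronic energy between the reactant and the product, each at its lowest located minimum at ωB97M-V/def2-TZVP//B3LYP-D3(BJ)/def2-SVP in the gas phase came out 5.0 kcal/mol too high.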